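`C=C(C)[C@@H]1CC[C@@H]2C[C:3](=[O:5])C[C@@H](C)[C@]2(C)C1.[RuH2:4]<-1<-2(<-[P](CC[NH:6]2CC[P]1(C(C)C)C(C)C)(C(C)C)C(C)C)<-[C-]#[O+]`

The organic partner is a ketone, its carbonyl C3-O5 set in one of two fused carbon rings, with methyl groups on the same ring and an isopropenyl group on the other, and it meets a ruthenium hydride complex: `C=C(C)[C@@H]1CC[C@@H]2C[C:3](=[O:5])C[C@@H](C)[C@]2(C)C1.[RuH2:4]<-1<-2(<-[P](CC[NH:6]2CC[P]1(C(C)C)C(C)C)(C(C)C)C(C)C)<-[C-]#[O+]>>C=C(C)[C@@H]1CC[C@@H]2C[C@@H:3]([O-:5])C[C@@H](C)[C@]2(C)C1.[RuH+:4]<-1<-2(<-[P](CC[NH:6]1CC[P]2(C(C)C)C(C)C)(C(C)C)C(C)C)<-[C-]#[O+]`. What happens here is the shift of a hydride from a pincer complex of ruthenium to a carbonyl group, as far as the ion pair. At the start the two molecules make up a single complex. The energies and structures come from a neural network potential, OrbMol v2. In the starting complex Ru4 carries carbon monoxide and an amine pincer with two diisopropylphosphino arms. Two-carbon links join N6 to each phosphorus, N6 carries H6, and Ru4 bears a second hydride besides H4. Arrows in the drawing mark ligands that give both electrons of the bond. As drawn, C3-H4 forms, and Ru4-H4 breaks.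

The forecaster saw the drawing, the kind of step, the method and a note on the starting form, and no number. The forecaster judged that the hydride opposite H4 activated it strongly, that the phosphino arms and the amine made the metal electron-rich, with only the carbon monoxide pulling density back, and that H4 would leave readily without prior ligand loss. It reasoned that N6-H6 stayed intact yet mattered greatly, donating a hydrogen bond to O5 as negative charge built there. It judged C3 a fairly hindered ring carbon, but it took the approach to be outer-sphere, with only modest strain from the isopropyl groups, and it expected a moderate barrier, a ketone being less electrophilic than an aldehyde. It reasoned that charge separation in the gas phase was costly, while electrostatics, the hydrogen bond and the open site on the cationic metal kept the ion pair tight and the new carbon-hydrogen bond was strong, and it expected a mildly uphill step. From that slope it expected a somewhat late saddle point, still reactant-like in the metal-hydride stretch.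

OrbMol v2 aims to copy ωB97M-V/def2-TZVPD, and a small network trained at this level on like steps corrected the electronic energies. Electronic energies hold no zero-point energy, and a hydrogen moves in this step. The scale is gas-phase electronic energy, from the first minimum. The path crosses a saddle point 10.9 kcal/mol above the start. A single conformer and arrangement of the partners was followed, and a lower one is not ruled out. The guess for the barrier, 11.0 kcal/mol, lay 0.1 kcal/mol too high. The end lies 9.1 kcal/mol above the start, which leaves a barrier of 1.8 kcal/mol for the way back. In one direction, forward or back, the barrier lies near the method's error. The guess for end minus start, 4.0 kcal/mol, lay 5.1 kcal/mol too low.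

The forecast's two lengths can be set against the structure at the transition state. At the top of the barrier C3-H4 is 1.60 Å, and the forecast of 1.58 Å for C3-H4 at the saddle point proved 0.02 Å too short. Ru4-H4 stands at 1.76 Å at the top of the barrier, and the forecast of 1.87 Å for Ru4-H4 in the transition structure lay 0.11 Å too long. O5···H6 is 2.04 Å at the top of the barrier, and at the top of the barrier the angle N6-H6-O5 comes to 145°. N6-H6 comes to 1.03 Å at the top of the barrier, and O5-C3 is 1.25 Å at the top of the barrier. The angle Ru4-H4-C3 measures 145° at the top of the barrier, and Ru4-N6 reads 2.18 Å at the top of the barrier. In the drawing of the final form, C3 carries the former H4 and the alkoxide oxygen O5, while Ru4 carries a positive charge and keeps its second hydride, the carbon monoxide and the pincer. The step ends at an ion pair, in which O5 is held by H6 on N6, and though it is not drawn, at the end H4 is still held by Ru4 as well. Bond lengths at the start and the end are left out, as too few were checked.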